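Which bonds have to be made and broken in `COc1ccc([C:8]2=[C:9](C)[C:2](=O)[C:7](=[O:6])[N:3]2C)cc1>>COc1ccc(/[C:8]([C:9](C)=[C:2]=O)=[N:3]\C)cc1.[C-:7]#[O+:6]`? Two bonds break, N3-C7 and C7-C2, and no bond forms between atoms that were apart. The other four changes are changes of order between atoms that stay joined.

What stands in the reactant as drawn? The reactant `COc1ccc([C:8]2=[C:9](C)[C:2](=O)[C:7](=[O:6])[N:3]2C)cc1` is a five-membered ring of N3, C7, C2, C9 and C8. N3 carries a methyl group and is bonded to C7 and C8. C7 and C2 are neighbouring carbonyl carbons: C7 bears O6, and C2 bears an oxygen that has no label. C9 carries a second methyl group, C8 carries the methoxyphenyl ring, and the ring's one carbon-carbon double bond joins C8 and C9.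

Which atoms leave? C7 is held to the rest of the ring by N3-C7 and C7-C2 alone. Those are the two bonds that break, so C7 departs with O6 as `[C-:7]#[O+:6]`, carbon monoxide. The drawn structure puts a formal negative charge on C7 and a formal positive charge on O6, and C7-O6 rises to a triple bond.

What remains of the ring? The four atoms left form an open chain, `C/[N:3]=[C:8](/[C:9](C)=[C:2]=O)c1ccc(OC)cc1`, running N3, C8, C9, C2. The double bond drawn at C8 changes partner: C9-C8 drops to a single bond and N3-C8 rises to a double bond. N3 has given up C7 and keeps its methyl group, so it ends as the nitrogen of an imine. C2 has given up C7 as well, and C2-C9 rises to a double bond, so C2 ends as the middle carbon of a ketene, doubly bonded to C9 and to its own oxygen. C8 keeps the methoxyphenyl ring and C9 keeps its methyl group.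

How high is the barrier for this ring opening? Energies are electronic, at B3LYP-D3(BJ)/def2-SVP; the barrier is counted from the minimum at the reactant end of the path; each number in a solvent rests on single points at the gas-phase geometries and is set against the gas phase; 0.5 kcal/mol or less counts as about the same. The calculation finds a barrier of 51.3 kcal/mol in the gas phase for this ring opening.

In acetonitrile the conductor-like model raises the barrier by 5.2 kcal/mol and SMD raises it by 6.8 kcal/mol. In toluene the conductor-like model raises the barrier by 2.8 kcal/mol and SMD raises it by 4.6 kcal/mol. Of the two solvents in the conductor-like model, acetonitrile gives the higher barrier, by 2.4 kcal/mol.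

By charge is meant the IAO charge. The labelled atoms are the five ring atoms N3, C7, C2, C9 and C8 and the carbonyl oxygen O6 on C7; at them N3-C7 and C7-C2 break, N3-C8 and C2-C9 rise to double bonds, C7-O6 rises to a triple bond, and C9-C8 drops to a single bond. The labelled atoms bear about as much charge, whatever its sign, at the transition state as at the reactant end of the path. Take 100 steps computed alike whose labelled atoms bear about as much charge, signs aside, at the transition state: acetonitrile in the conductor-like model lowers the barrier in 46 of them, leaves it about the same in 36 and raises it in 18; this step is among the 18 with the higher barrier; in SMD acetonitrile raises this step's barrier.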